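How high is the barrier to turning the aryl ring in these two compounds? Start with the drawings: here is `[n:5]1c(C)c(n([C@H](CC)C2CC2)c2nc[cH:1][c:7](-[c:10]3[cH:3]c(c(N(C)C)c[c:6]3[Cl:4])F)[c:8]12)=O`, which is molecule A, and here is `[cH:17]1cc(n(c2[c:20]1[c:15](-[c:14]1[cH:19]cc(F)c[c:18]1[Cl:13])[cH:12]c(C1CCN(CC1)[C@@H](C(=O)O)C)c2)-c1c(Cl)cccc1Cl)=O`, which is molecule B. Each shows a rotation around the bond linking two aromatic rings, through the plane. In both, the moving bond joins a fused pair of rings to a benzene ring that carries a chlorine and a fluorine. The origin of both energies and geometries is a neural network potential named OrbMol v2. The two drawings part on the fused side: in molecule A the moving bond sits on a pyridine ring fused to a pyrazinone ring, with ring nitrogen N5 bonded to C8, whereas in molecule B it sits on a benzene ring fused to a pyridinone ring, with H17 on the carbon bonded to C20. The benzene rings differ as well: in molecule A the fluorine sits on the carbon bonded to C3, with a dimethylamino group across the ring from C10, while in molecule B the fluorine sits across the ring from C14. Molecule A also has a methyl group on the carbon bonded to N5, and its other ring nitrogen carries a side chain with a cyclopropyl ring and an ethyl group. Molecule B carries a piperidine ring on the carbon bonded to C12, with a propanoic acid arm on the piperidine nitrogen, and a dichlorophenyl group on its pyridinone nitrogen.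

Each ring offers two atoms beside the moving bond, and during the turn those atoms pass one another in pairs. Take molecule A first. Of the four atoms beside the axis of molecule A, C8 belongs to a fused ring, C1 bears a hydrogen, C6 bears a chlorine and C3 bears a hydrogen. In the flat form of molecule A C8 lines up with C3, and C1 with C6. The twist about C7-C10 of molecule A moves from about 60° through 0° at the saddle to about 60°. The torsion C8-C7-C10-C6 of molecule A is 180° at the transition state. The two edges are the place to look next. On the edge where C8 of molecule A faces C3, the closest contact at the saddle point is N5···H3 at 1.97 Å. Where C1 of molecule A passes C6, the nearest approach is H1···Cl4 at 2.21 Å. C7-C10 of molecule A reads 1.51 Å in the transition state, against 1.48 Å at the start and 1.48 Å at the end. At the saddle point the angle C7-C10-C6 of molecule A comes to 127°; it is 123° at the start and 123° at the end. The potential approximates ωB97M-V/def2-TZVPD. Now the energies of this first compound. The measure is gas-phase electronic energy, from the starting form. The computation gives a barrier of 12.2 kcal/mol for molecule A. Each barrier comes from one starting conformer only. The end of molecule A lies at 0.0 kcal/mol against the start, which counts as level.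

Now molecule B, read in the same order. Around C14-C15 of molecule B, C19 bears a hydrogen, C18 bears a chlorine, C12 bears a hydrogen and C20 belongs to a fused ring. In the flat form of molecule B C18 lines up with C12, and C19 with C20. The twist about C14-C15 of molecule B reads 12° in the transition state, against about 70° at the start and about 70° at the end. The dihedral angle C18-C14-C15-C20 of molecule B is 165° at the saddle point. On the edge where C18 of molecule B faces C12, the closest contact at the transition state is Cl13···H12 at 2.26 Å. Where C19 of molecule B passes C20, H19···H17 closes to 1.67 Å at the transition state. C14-C15 of molecule B reads 1.51 Å in the transition state, against 1.49 Å at the start and 1.49 Å at the end. The angle C14-C15-C20 of molecule B is 121° at the start, 125° at the saddle point and 121° at the end. Its turn through the saddle point meets a 22.9 kcal/mol barrier for molecule B. The end minus the start of molecule B comes to 0.1 kcal/mol, and the two count as level. A single way over the top was computed for each molecule, and more may exist. Set the two side by side. From molecule A to molecule B the barrier goes up by 10.7 kcal/mol. Ring nitrogen N5 of molecule A stands where the carbon bearing H17 stands in molecule B, and the groups further out differ too. These are different molecules, so a gap in barrier need not come from the axis alone.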